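`C[CH:2]=[C:1]=O.CO[CH:8]=[C:3]=O`

Where on its path from the two ketenes to the ring product does the saddle point of this step lie, and how does that place it among the steps of its class and beside its reaction energy?

Read from the drawing, a methyl group and a hydrogen sit on C2, and a methoxy group and a hydrogen sit on C8, in `C[CH:2]=[C:1]=O.CO[CH:8]=[C:3]=O>>CO[C@@H:8]1[C:1](=O)[C@@H:2](C)[C:3]1=O`. C1 stands next to C2 and C3 stands next to C8, and each of these two carbons bears an oxygen by a double bond and no other group. The ketene `C[CH:2]=[C:1]=O` carries its methyl group on C2, and the ketene `CO[CH:8]=[C:3]=O` carries its methoxy group, bound through oxygen, on C8. The product `CO[C@@H:8]1[C:1](=O)[C@@H:2](C)[C:3]1=O` keeps these groups in place, with the methyl group on C2 and the methoxy group on C8. The step drawn here, read from left to right, is a [2+2] cycloaddition of two ketenes to a cyclobutane-1,3-dione.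

Two bonds form between the two molecules. C2-C3 is a new bond: it joins C2, the methyl-bearing carbon of one ketene, to C3, the carbonyl carbon of the other. C1-C8 is the other new bond: it joins C1, the carbonyl carbon of the methyl-bearing ketene, to C8, the carbon with the methoxy group. C2-C1 drops to a single bond, and C8-C3 drops to a single bond. Each oxygen stays on its carbon as a carbonyl group.

The ring of the product has four carbon atoms. Going round it from C8, the atoms run C1, C2, C3 and back to C8, so the two carbonyl carbons stand across the ring from each other, as do the two carbons that bear the methyl and methoxy groups. C2 ends with four single bonds, to C1, C3, the methyl carbon and a hydrogen. C8 also ends with four single bonds, to C1, C3, the methoxy oxygen and a hydrogen. These four changing bonds, C2-C3, C1-C8, C2-C1 and C8-C3, are the ones that define the path of this step.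

How far a bond has come means the share that it has made of its change in Wiberg bond order between the path's two ends; energies are electronic, at B3LYP-D3(BJ)/def2-SVP, in the gas phase, counted from the complex of the two partners. This step's barrier is 8.0 kcal/mol and its reaction energy -31.7 kcal/mol. At the saddle point C2-C3 measures 1.91 Å (bond order 0.46) and C1-C8 measures 2.84 Å (bond order 0.06). 28%: so far, on the mean, the two forming bonds have come at the saddle point; over 68 steps of the class, computed alike, the median is 39%, and the middle eight tenths run from 29% to 47%: this step lies at the lower edge of that span. Of these steps the half with a reaction energy of -27.8 kcal/mol or under has its saddle points at a median of 33%, the other half at 43%: in this class the bonds have come less far at the saddle points of the more downhill steps; this step is of the more downhill half. From class to class: of the 87 classes computed alike, the third whose median reaction energies are the most downhill (-107.9 kcal/mol to -31.5 kcal/mol) has its classes' saddle points at a median of 27%, the middle third 39%, the third at the uphill end (-9.5 kcal/mol to +39.7 kcal/mol) 51%; this step's class, at -27.8 kcal/mol, is of the middle third; for related steps textbooks know this direction, the more downhill the earlier the saddle point, as the Hammond postulate. In 99 of every 100 steps of this step's class the bond that stands in C2-C3's place is further along at the saddle point than the one in C1-C8's, in 1 the other way round; in 0 the two are level or no call can be made; in this step C2-C3 is the further along.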